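Start from the groups on the reacting atoms, as drawn: `C[c:8]1[n:5][n:7][cH:6][n:11][n:3]1.CO[C:10]#[C:9]C>>CO[C:10]1=[C:9](C)[C@@H:6]2[N:7]=[N:5][C@@:8]1(C)[N:3]=[N:11]2`. As drawn, from left to right, this step is a Diels-Alder reaction of an azine with an alkyne.

Left side, two molecules. The azine is a six-membered ring of four nitrogens and two carbons, with the nitrogens in two adjacent pairs. On that ring, C8 carries a methyl group and C6 a hydrogen. The alkyne is an open chain: C10 carries a methoxy group and C9 a methyl group. The two ring carbons differ, and the two alkyne carbons differ too, which makes the pairing worth writing down: the methoxy-bearing C10 goes to the methyl-bearing C8, and the methyl-bearing C9 goes to the hydrogen-bearing C6.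

Right side, one molecule: a bicycle with three bridges of two atoms each. The new bonds are C8-C10 and C6-C9, and C6 and C8 are the bridgeheads. Nothing is gone outright in the drawing: every pair of atoms bonded on the left is still bonded on the right. What is lost is bond order. C8-N3, C8-N5, C6-N7 and C6-N11 each drop to a single bond, while N3-N11 and N5-N7 each rise to a double bond. C10-C9, a triple bond on the left, is drawn as a double bond on the right.

For both reaction energies the reactant side's energy is taken off the product side's: a difference between the separate, relaxed molecules of the two sides; the geometries, the harmonic frequencies and the energies all come from one level, B3LYP-D3(BJ)/def2-SVP in the gas phase; the class is one in which two molecules become one; free energies are for ideal gases at 298.15 K, each species at 1 atm; the entropy term of a correction is minus that temperature times the change of entropy, so a loss of entropy gives it a plus sign. For this step the calculation gives a reaction energy of -43.2 kcal/mol in electronic energy and of -24.6 kcal/mol in free energy: its correction is +18.6 kcal/mol. The entropy term alone comes to +16.8 kcal/mol: the product is one molecule where two moved and turned freely, and that motion is now vibration; the remaining +1.8 kcal/mol of the correction comes from zero-point energy and thermal enthalpy. Over 30,148 computed steps of every class in which two molecules become one (up to 28 non-hydrogen atoms), the middle one of the corrections is +18.1 kcal/mol; four in five stay between +16.0 kcal/mol and +19.8 kcal/mol; for a step whose class is not counted, that gives the rule by the count of molecules: electronic reaction energy plus 18.1 kcal/mol, margin 2.1 kcal/mol. That margin comes from the classes counted, most of them cycloadditions, and does not hold for every class: many steps that join two molecules add only about 15 kcal/mol. Within the class, over 182 counted steps, the correction has its median at +17.7 kcal/mol; +15.7 kcal/mol to +19.3 kcal/mol holds four of five; the step told here stands inside that range. On a further step of the class the estimate of the reaction energy in free energy is its electronic reaction energy plus 17.7 kcal/mol, with a margin of 2.0 kcal/mol, that range's farthest reach from its median, which covers at least four in five of the counted steps; such a margin covers the correction alone and says nothing of how accurate either reaction energy is. For this step the estimate by the count of molecules is -25.1 kcal/mol, the computed value -24.6 kcal/mol: 0.5 kcal/mol away, inside the count's margin of 2.1 kcal/mol. The class's rule, worked likewise: -43.2 kcal/mol plus 17.7 kcal/mol gives -25.5 kcal/mol, and that lies 0.9 kcal/mol from the computed -24.6 kcal/mol, inside the class's margin of 2.0 kcal/mol; the nearer estimate is the one by the count of molecules.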